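`C[C:9]#[N+:8][CH2-:3].Fc1ccc([C:4]#[CH:5])cc1>>C[C:9]1=[N:8][CH2:3][CH:5]=[C:4]1c1ccc(F)cc1`

`C[C:9]#[N+:8][CH2-:3].CC(C)(C)[C:4]#[CH:5]>>CC(C)(C)[C:4]1=[CH:5][CH2:3][N:8]=[C:9]1C`

As drawn, from left to right, either reaction is a 1,3-dipolar cycloaddition of a nitrile ylide to an alkyne.

What stays the same in the 4-fluorophenyl member and the tert-butyl member is the nitrile ylide, a chain of three heavy atoms: the methylene carbon C3, the nitrogen N8 and C9, which carries a methyl group. N8 carries the formal positive charge and C3 the formal negative charge, and a triple bond joins N8 to C9 as drawn. The partner in each member is a terminal alkyne, with one hydrogen on C5. In both reactions two bonds form, C9-C4 and C3-C5, and none breaks. C4-C5, a triple bond in the alkyne, is a double bond in the product. The one group that is changed stands on C4, an atom at which a new bond forms. In the 4-fluorophenyl member it is a benzene ring joined to C4 through a ring carbon, with fluorine para to C4; in the tert-butyl member it is a tert-butyl group joined to C4 through its quaternary carbon. Each product is a five-membered ring of C9, N8, C3, C5 and C4. The ring holds a carbon-nitrogen double bond at N8, the methyl group on C9, a methylene at C3, and the changed group on C4.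

Gaps of 1.0 kcal/mol or less are left uncalled; a barrier means, for both members, the height above the separated molecules; the kind of energy and the level stay the same throughout: electronic energy, at B3LYP-D3(BJ)/def2-SVP; one set of geometries, from the gas phase, serves both media.

In the gas phase the calculation gives 4.5 kcal/mol for the 4-fluorophenyl member and 6.3 kcal/mol for the tert-butyl member: the two lie 1.8 kcal/mol apart, and the 4-fluorophenyl member has the lower barrier.

For the 4-fluorophenyl member the barrier in a conductor-like polarizable continuum model of toluene is 5.4 kcal/mol, for the tert-butyl member it is 7.3 kcal/mol: the two lie 1.9 kcal/mol apart, and the 4-fluorophenyl member has the lower barrier.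

The change from the gas phase to the conductor-like model of toluene moves the 4-fluorophenyl member's barrier by +0.9 kcal/mol and the tert-butyl member's by +1.0 kcal/mol; the gap, the tert-butyl member's barrier less the 4-fluorophenyl member's, goes from +1.8 kcal/mol to +1.9 kcal/mol: a move of 0.1 kcal/mol.

Among 164 counted pairs that 191 reactions of the class form, by size, the median move is 1.0 kcal/mol for a barrier and 0.3 kcal/mol for a gap, and eight gaps of ten move by 0.5 kcal/mol or less; 113 of the pairs have a gap that is called in the gas phase: in the conductor-like model of toluene the order is kept in 108 of these, turned round in none and too close to call in 5; this pair is one of those counted.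

For a further pair of this class, the gap in the conductor-like model of toluene is usually found within 0.5 kcal/mol of the gap in the gas phase; the barriers themselves move at least twice as far: 1.0 kcal/mol in the median against 0.3 kcal/mol; none of these numbers says how accurate the continuum model is.

With 0.1 kcal/mol, the move of this pair's gap lies within the allowance of 0.5 kcal/mol; and the order stands: the lower barrier is the 4-fluorophenyl member's in the gas phase and in the conductor-like model of toluene.

How often such an estimate holds was counted on some computed cases of the class; for further cases it may hold less often.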